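I start from the drawing: `C[CH:7]=[O:2].N[CH2:8][CH:5](O)[OH:3]>>O[CH:5]=[O:3].C[CH:7]([OH:2])[CH2:8]N`. The forecaster pictured a concerted group transfer through a six-membered ring. It reasoned that C5 would hand C8 across to C7 while H3 moved from O3 to O2. It thought of the event as a fragmentation on one side coupled to an addition on the other.

Now I read the structures myself. Partner A is `N[CH2:8][CH:5](O)[OH:3]`, which bears O3, H3, C5 and C8, and partner B is `C[CH:7]=[O:2]`, which bears O2 and C7. C5 carries two oxygens and C8. C8 carries the amino group. C7 carries a methyl group and O2. Two bonds form, C8-C7 and H3-O2. Two bonds break, C5-C8 and O3-H3. C5-O3 rises to a double bond. C7-O2 drops to a single bond. I commit to watching those six atoms: C5, O3, H3, O2, C7 and C8.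

I go back to the forecaster for the height of the climb. The forecaster reasoned that partner A would drive the step. It argued that the new carbonyl on C5 would be a good sink. It expected only a little stabilization at C8, since a methylene carbon bearing just an amino group should be a poor carbanion. It reasoned that a carbon transfer with no catalyst should be costly.

Then the shape of the crossing. It reasoned that the proton would run ahead of the carbon, since a transfer between two oxygens should be soft. It expected H3 to stand well on its way to O2. It expected C5-C8 to be stretched and partly broken, with C8-C7 only partly made. The forecaster reasoned that the exchange would be nearly balanced, with one carbonyl on each side of the arrow. It concluded that the transition state would be central.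

Now I turn to the calculation. How high is the climb? Barriers are counted from the complex of the two partners; unless something else is named they are given in electronic energy, in the gas phase, at ωB97M-V/def2-TZVP//B3LYP-D3(BJ)/def2-SVP. On the geometries optimised at B3LYP-D3(BJ)/def2-SVP, the saddle point's and those of the minima on both sides, the barrier in electronic energy above the complex of the two partners in the gas phase comes to 56.2 kcal/mol at B3LYP-D3(BJ)/def2-SVP, 61.9 kcal/mol at M06-2X/def2-TZVP and 63.1 kcal/mol at ωB97M-V/def2-TZVP. The blind forecast of 38.0 kcal/mol for the barrier in electronic energy above the complex of the two partners at ωB97M-V/def2-TZVP//B3LYP-D3(BJ)/def2-SVP in the gas phase came out 25.1 kcal/mol too low. I note that and move on to the two ends. Next comes a reaction energy in electronic energy between the minima at the two ends of the path at ωB97M-V/def2-TZVP//B3LYP-D3(BJ)/def2-SVP in the gas phase that comes to -14.5 kcal/mol. At this level and between these minima, the step runs further downhill than the nearly balanced exchange the forecaster expected.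

Where does the cost sit? The electronic distortion energy of partner A at B3LYP-D3(BJ)/def2-SVP in the gas phase, 90.1 kcal/mol, is larger than that of partner B, 9.8 kcal/mol. Against that cost stands an electronic interaction energy of -47.0 kcal/mol between the two distorted partners at the transition state at B3LYP-D3(BJ)/def2-SVP in the gas phase.

I go to the geometry, and I begin with the proton on its new oxygen. The computed path has H3-O2 measuring 0.97 Å at the product end of the path. The optimised structure has H3-O2 measuring 1.16 Å at the transition state. The forecast of 1.15 Å for H3-O2 came out 0.01 Å too short, which counts as a hit. The proton's old bond is my next stop. Here I read O3-H3 measuring 0.97 Å at the reactant end of the path, and then O3-H3 measuring 1.24 Å at the transition state.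

Now the carbon that moves. The calculation starts from C5-C8 measuring 1.53 Å at the reactant end of the path. The stretched geometry shows C5-C8 measuring 2.12 Å at the transition state. The forecast of 2.10 Å for C5-C8 came out 0.02 Å too short, which counts as a hit. On the receiving side I read C8-C7 measuring 2.29 Å, and then C8-C7 measuring 1.54 Å at the product end of the path.

How far has each bond come? The bond orders are of Wiberg's kind, in the IAO basis and the charges are IAO charges, at B3LYP-D3(BJ)/def2-SVP. The bond order of H3-O2 at the transition state, 0.47, is larger than that of C8-C7, 0.33. The bond order of C5-C8 at the transition state, 0.44, and that of O3-H3, 0.39, are about the same. The two carbon-oxygen bonds show C5-O3 with a bond order of 1.36 at the transition state and C7-O2 with a bond order of 1.43. I put the progress beside those orders. C8-C7 has covered 33% of the way to its product bond order. H3-O2, C5-C8 and O3-H3 are about equally far along at the transition state. On average the four forming and breaking bonds stand at 50% of their change in bond order at the transition state, with a synchronicity of 0.89 at the transition state. Along the path the bonds change in one stage. The blind forecast that the transition state would be central holds: this is a central transition state.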